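Methyl groups and an amino group sit on or next to the reacting atoms of the reaction as drawn, `C=[N:2][CH3:6].C/[CH:1]=[CH:7]\N>>C=[N:2][C@H:7](N)[CH:1](C)[CH3:6]`. The bonds that change in this step: a carbon-carbon bond forms, a carbon-nitrogen bond forms, a carbon-nitrogen bond breaks and a carbon-carbon double bond becomes a single bond; the members of its class, steps that start from two molecules, drawn from a public data set and recomputed here, share this pattern. The class takes in which changing bonds share an atom and leaves out all else in a structure; in size the members go up to 10 non-hydrogen atoms. One molecule, `C=[N:2][CH3:6]`, is an imine: N2 carries a methylene group through a double bond and, through a single bond, the methyl carbon C6. The other, `C/[CH:1]=[CH:7]\N`, is an enamine with a chain of three carbons. Its atoms C1 and C7 are joined by a double bond; C1 carries a methyl group and one hydrogen, C7 carries an amino group and one hydrogen, and the methyl and amino groups stand cis across that double bond as drawn. The methyl carbon C6 changes partner: C6-N2 breaks and C6-C1 forms. N2 finds its new partner at the far alkene carbon, where N2-C7 forms. C7-C1 drops to a single bond. At the saddle point the reacting atoms C6, N2, C7 and C1 form a ring of four atoms. New in the product, `C=[N:2][C@H:7](N)[CH:1](C)[CH3:6]`, are a carbon C1 bearing two methyl groups and one hydrogen, and a stereocentre C7 bearing the amino group, one hydrogen and N2. Counted from the separated molecules: electronic energies, gas phase, geometries from B3LYP-D3(BJ)/def2-SVP throughout. This step's barrier reads 77.6 kcal/mol at B3LYP/def2-SVP and 70.6 kcal/mol at B3LYP-D3(BJ)/def2-SVP, a move by -7.0 kcal/mol. The 217 steps of its class computed alike show -7.1 kcal/mol in the median for that change, eight of ten between -9.3 kcal/mol and -5.9 kcal/mol: this step lies inside that span. For a next step of this class computed alike, add the class's median to its barrier at B3LYP/def2-SVP and allow 2.2 kcal/mol either way for the barrier at B3LYP-D3(BJ)/def2-SVP: eight of ten or more of the counted steps lay inside. This step's own two misses: 7.0 kcal/mol with nothing added, 0.1 kcal/mol with the median added (70.5 kcal/mol against 70.6 kcal/mol); the second is within the allowance. This step is itself among the 217 steps counted.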